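Read as drawn, the reactant `CS[C:3]([O:1][CH2:4][C:9](C1CC1)=[CH2:7])=[S:8]` has a methylsulfanyl group on the thiocarbonyl carbon C3 and a cyclopropyl group on the alkene carbon C9. The product is `CS[C:3](=[O:1])[S:8][CH2:7][C:9](C1CC1)=[CH2:4]`. The step drawn here, read from left to right, is a [3,3] rearrangement of an O-allylic thiono compound to the S-allylic thiolo compound, drawn as one step. In the reactant, C3 is joined to the sulfur of the methylsulfanyl group, to O1 by a single bond and to S8 by a double bond. O1 bears the allylic chain, which runs from the methylene carbon C4 to C9 and ends in the methylene end C7, joined to C9 by the double bond. In the product, C3 is a carbonyl carbon holding two sulfur atoms, and the chain hangs on S8 through C7, with C4 as the methylene end. The new bond is S8-C7, between the thiocarbonyl sulfur and the alkene terminus; the bond that is gone is O1-C4, between the oxygen and its methylene carbon. C3-O1 rises to a double bond and S8-C3 drops to a single bond. C4-C9 rises to a double bond and C9-C7 drops to a single bond. One set of geometries, optimised at B3LYP-D3(BJ)/def2-SVP, serves both levels; the energies are electronic, in the gas phase; a reaction energy is the difference between the reactant and the product, each at its lowest located minimum. For this step the calculation gives a reaction energy of -14.2 kcal/mol at B3LYP-D3(BJ)/def2-SVP and of -15.9 kcal/mol at B3LYP-D3(BJ)/def2-TZVP; the shift is -1.7 kcal/mol. Over 367 counted steps of this class, the shift has a median of -2.3 kcal/mol, eight of ten from -2.7 kcal/mol to -1.8 kcal/mol; among those counted, this step lies over that span. Given a further step of the class, its reaction energy at B3LYP-D3(BJ)/def2-SVP less 2.3 kcal/mol stands for the one at B3LYP-D3(BJ)/def2-TZVP; 0.5 kcal/mol is the margin (how far that span reaches from its median); that margin is on the change of level alone. Worked on this step, -14.2 kcal/mol less 2.3 kcal/mol makes -16.5 kcal/mol; the calculation at B3LYP-D3(BJ)/def2-TZVP has -15.9 kcal/mol, 0.6 kcal/mol away, outside the margin; if the 2.3 kcal/mol is left out, the gap comes to 1.7 kcal/mol.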